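In `CC(C)O/C=[C:3]1\[CH2:5][C:2](=O)[O:7]1>>CC(C)OC=[C:3]=[CH2:5].O=[C:2]=[O:7]` the bonds that have to break are C5-C2 and O7-C3. As drawn, from left to right, this step is a loss of carbon dioxide from a 4-alkylidene beta-lactone to an allene. The reactant `CC(C)O/C=[C:3]1\[CH2:5][C:2](=O)[O:7]1` holds a four-membered ring of C3, C5, C2 and O7. C2 is the carbonyl carbon of the lactone: it bears an exocyclic oxygen by a double bond and is singly bonded to the ring oxygen O7 and to the methylene carbon C5. O7 links C2 to C3, and C5, with its two hydrogens, links C3 to C2. C3 carries the exocyclic double bond to a carbon that bears one hydrogen and an isopropoxy group. The two bonds that break lie on opposite sides of the ring. No bond joins a new pair of atoms: C5-C3 rises to a double bond, and C2-O7 rises to a double bond. In the allene `[CH2:5]=[C:3]=COC(C)C`, C3 now has a double bond on each side, one of them to the methylene end C5. In carbon dioxide `O=[C:2]=[O:7]`, C2 bears two double bonds to oxygen, one of them to O7. Geometries from B3LYP-D3(BJ)/def2-SVP; on them electronic energies in the gas phase, barriers from the reactant at its lowest located minimum. The barrier of this step: 47.4 kcal/mol at B3LYP-D3(BJ)/def2-SVP; 51.3 kcal/mol at ωB97M-V/def2-TZVP; the move, +3.9 kcal/mol. Its class, 62 steps computed alike, has a median of +3.9 kcal/mol for that change, with eight of ten from +3.3 kcal/mol to +4.5 kcal/mol: this step lies inside that span. On a next step computed alike the B3LYP-D3(BJ)/def2-SVP barrier and the class's median together estimate the barrier that ωB97M-V/def2-TZVP would give, allowance 0.6 kcal/mol: it held in eight of ten or more of these steps. This step's own barriers, 47.4 kcal/mol at B3LYP-D3(BJ)/def2-SVP and 51.3 kcal/mol at ωB97M-V/def2-TZVP, differ by 3.9 kcal/mol; the class's median added gives a sum of 51.3 kcal/mol, 0.0 kcal/mol away: within the allowance. The 62 steps counted include this step.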